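The drawing comes before any judgement: `CO[B:7](OC)[C@H:9]1[CH:2]=[CH:8][CH:5]=[C:3]1C1OCCO1>>CO[B:7](OC)[C@@H:2]1[CH:9]=[C:3](C2OCCO2)[CH:5]=[CH:8]1`. The forecaster thought that only the five-membered ring and the boron atom B7 would take part, with the dioxolane acetal on C3 and the two methoxy groups on boron left as spectators. What would make such a move possible at all? The forecaster reasoned that the vacant p orbital on boron should reach into the ring's pi system, so that B7 would be carried over as a bridge between C9 and C2 and would never leave as a free fragment. That raises a second question: what would the methoxy groups cost? The forecaster argued that their lone pairs should feed the empty orbital and make boron less hungry for electrons. The barrier would then stand above that of a trialkylboron, and it should still stay beneath what a hydrogen or an alkyl group would need.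

And where along the path would the saddle point lie? The acetal stands on C3, which is bonded to C9 and has no bond to C2. The forecaster reasoned that taking boron from C9 to C2 would move it away from the acetal, and that the product should lie slightly below the reactant. It concluded that the transition state should be central. It expected both boron-carbon bonds to be stretched there, with B7-C2 a little longer than B7-C9.

As drawn, from left to right, this step is a [1,5]-sigmatropic shift of a boryl group around a cyclopentadiene ring.

What has to be known next is the height of the climb. The level is ωB97M-V/def2-TZVP//B3LYP-D3(BJ)/def2-SVP in the gas phase and the energies are given in free energy (low modes after Grimme, 1 M), unless something else is named; a barrier is counted from the reactant at its lowest located minimum. The calculation gives a 16.4 kcal/mol barrier in free energy (low modes after Grimme, 1 M) above the reactant at its lowest located minimum at ωB97M-V/def2-TZVP//B3LYP-D3(BJ)/def2-SVP in the gas phase. The blind forecast of 16.0 kcal/mol for the barrier in free energy (low modes after Grimme, 1 M) above the reactant at its lowest located minimum at ωB97M-V/def2-TZVP//B3LYP-D3(BJ)/def2-SVP in the gas phase came out 0.4 kcal/mol too low, which counts as a hit.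

Does anything lie between the two ends of that climb? The path has a single stage.

What, then, of the bond that has to break? The optimised reactant has B7-C9 at 1.61 Å at the reactant end of the path, and the saddle point has B7-C9 at 1.81 Å at the transition state. The forecast of 1.98 Å for B7-C9 came out 0.17 Å too long.

The new bond needs the same check from the other side. The product has B7-C2 at 1.60 Å at the product end of the path, and the saddle point has B7-C2 at 1.79 Å at the transition state. The forecast of 2.05 Å for B7-C2 came out 0.26 Å too long. Set beside each other, B7-C2 at the transition state, 1.79 Å, and B7-C9, 1.81 Å, are about the same.

Distances leave open how the electrons are shared, and that has to be asked next. The bond orders are of Wiberg's kind, in the IAO basis and the charges are IAO charges, at B3LYP-D3(BJ)/def2-SVP. Start with the ring, where the drawn double bonds must trade places. C9-C3 and C8-C5 gain double-bond character, while C2-C8 and C5-C3 drop to single bonds. The saddle point has a C9-C3 bond order of 1.30 at the transition state and a C8-C5 bond order of 1.47. Beside them stand a C2-C8 bond order of 1.29 and a C5-C3 bond order of 1.40.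

Does charge shift on the two ring carbons that hold boron in turn? The reactant has a charge of -0.26 e on C9 at the reactant end of the path and a charge of -0.14 e on C2. The saddle point has a charge of -0.21 e on C9 at the transition state and a charge of -0.21 e on C2.

There remains the position of the saddle point on the path. How much of each boron-carbon bond exists there? The calculation finds a B7-C2 bond order of 0.51 and a B7-C9 bond order of 0.48. Measured against the two ends, B7-C2 has made 57% of its change in bond order, and B7-C9 has made 48% of its change in bond order. On average the two forming and breaking bonds stand at 53% of their change in bond order, with a synchronicity of 0.91 at the transition state. The blind forecast that the transition state would be central holds: this is a central transition state.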